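`C/[C:4](N)=[NH+:6]\[C-:9](C)C.O[CH3:3]`

How far does the computed barrier of this step depend on the kind of calculation, and what should I allow for on the next step of its class?

Begin with the groups as drawn, a methyl and an amino group on C4 and two methyl groups on C9: `C/[C:4](N)=[NH+:6]\[C-:9](C)C.O[CH3:3]>>C[CH:4](N)[NH:6][C:9](C)(C)[CH2:3]O`.

A carbon-carbon bond forms, a carbon-hydrogen bond forms, a carbon-hydrogen bond breaks and a carbon-nitrogen double bond becomes a single bond: this step and the other members of its class, steps that start from two molecules, taken from a public data set and computed anew, share this pattern of bonds.

For the class it counts which bonds change and which of them share an atom, nothing else in the molecules; no member has more than 10 non-hydrogen atoms.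

Take the charged partner in detail. A double bond joins C4 to N6. N6 bears one hydrogen and a formal positive charge, and a single bond joins it to C9. C9 bears a formal negative charge and carries no hydrogen, and the molecule as a whole is neutral. The other molecule is methanol: C3 carries the hydroxyl group and three hydrogens, and H3 is one of those three.

Two bonds form in this step and one breaks. C9-C3 forms, joining the methanol carbon to the carbon with the negative charge. C3-H3 breaks and C4-H3 forms, which carries H3 from C3 over to C4. The product has no formal charge on any atom. Its C9 now bears a hydroxymethyl group, built on C3 with two hydrogens left, its C4 bears the former H3, and N6 is an amine nitrogen with one hydrogen.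

Electronic energies in the gas phase, barriers from the separated molecules; both levels on geometries from B3LYP-D3(BJ)/def2-SVP.

The barrier of this step: 23.6 kcal/mol at B3LYP-D3(BJ)/def2-SVP; 24.4 kcal/mol at ωB97M-V/def2-TZVP; the move, +0.8 kcal/mol.

The 78 steps of its class computed alike show +3.1 kcal/mol in the median for that change, eight of ten between +1.0 kcal/mol and +6.3 kcal/mol: this step lies under the lower end of that span.

Here the allowance outweighs the class's median move, +3.1 kcal/mol; for a next step computed alike expect the barrier at ωB97M-V/def2-TZVP within 3.2 kcal/mol of its barrier at B3LYP-D3(BJ)/def2-SVP plus the class's median: it held in eight of ten or more of these steps.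

This step's own barriers, 23.6 kcal/mol at B3LYP-D3(BJ)/def2-SVP and 24.4 kcal/mol at ωB97M-V/def2-TZVP, differ by 0.8 kcal/mol; once the median is added the distance is 2.3 kcal/mol (the sum: 26.7 kcal/mol): within the allowance; for this one step adding the median widens the miss; the allowance is the greater distance from the median to an end of the span, so a step past the end nearer the median may still lie within it.

This step belongs to the 78 steps counted.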